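As drawn, the first reaction is `COC[N:1]=[N+:7]=[N-:3].FC(F)(F)OC[C:5]#[CH:4]>>COC[n:1]1[n:7][n:3][c:5](COC(F)(F)F)[cH:4]1`. The azide `COC[N:1]=[N+:7]=[N-:3]` carries a methoxymethyl group on N1, and the chain of three nitrogens runs from N1 through N7 to N3. The alkyne `[CH:4]#[C:5]COC(F)(F)F` has a hydrogen on its terminal carbon C4 and a methylene group on C5. That methylene carries the oxygen of a trifluoromethoxy group, whose three fluorines stand on the carbon beyond. The second reaction, `COC[N:1]=[N+:7]=[N-:3].FC(F)C[C:5]#[CH:4]>>COC[n:1]1[n:7][n:3][c:5](CC(F)F)[cH:4]1`, keeps the azide and the methylene. In its alkyne `[CH:4]#[C:5]CC(F)F`, the methylene carries a difluoromethyl group, a carbon with two fluorines and one hydrogen. In both reactions two bonds form, N1-C4 and N3-C5. The one change sits off the reacting atoms: the varied group is attached to the methylene, with that one atom between it and C5. How the two groups act on the barrier cannot be read from the drawing alone.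

The forecaster reasoned that any difference between the members would have to come through the bonds, by induction across the methylene. It expected electron withdrawal from the alkyne to ease the approach of N3 to C5. The trifluoromethoxy group was thought to pull harder than the difluoromethyl group. The forecaster assumed that the methylene would keep either group away from the azide. The forecaster concluded that the two barriers would be about the same, and that the trifluoromethoxy member would have the lower one.

Unless something else is named, barriers are counted from the separated molecules and given in electronic energy, in the gas phase, at ωB97M-V/def2-TZVP//B3LYP-D3(BJ)/def2-SVP. The blind forecast that the two barriers would come out about the same does not hold: the barrier in electronic energy above the separated molecules at ωB97M-V/def2-TZVP//B3LYP-D3(BJ)/def2-SVP in the gas phase for the difluoromethyl member, 19.0 kcal/mol, is higher than that for the trifluoromethoxy member, 16.6 kcal/mol. As for the size of the gap, the blind forecast of 0.4 kcal/mol for the gap between the two barriers in electronic energy above the separated molecules at ωB97M-V/def2-TZVP//B3LYP-D3(BJ)/def2-SVP in the gas phase came out 2.0 kcal/mol too small. In the computed pair, the barrier in electronic energy above the separated molecules at ωB97M-V/def2-TZVP//B3LYP-D3(BJ)/def2-SVP in the gas phase of the difluoromethyl member lies 2.4 kcal/mol above that of the trifluoromethoxy member.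

The transition states come next, and by bond order is meant the Wiberg bond order in the IAO basis, by charge the IAO charge, at B3LYP-D3(BJ)/def2-SVP. The methylene joins the changed group to C5. The bonds to ask about are N3-C5, at that carbon, and N1-C4, at the terminal carbon. N1-C4 and N3-C5 are about equally far along at the transition state of the trifluoromethoxy member, and N1-C4 and N3-C5 are about equally far along at the transition state of the difluoromethyl member. Where each saddle point stands on its path is a separate question: the transition state is early in both members. The two members are about the same in the share of its change in bond order that N1-C4 has made, the share of its change in bond order that N3-C5 has made, the charge on N1, the charge on N3 and the charge on C4, all at the transition state. At C5, the atom bonded to the methylene, the optimised structures show a charge of -0.07 e on C5 at the transition state of the trifluoromethoxy member and a charge of -0.05 e on C5 at the transition state of the difluoromethyl member.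

The step ends in the products `COCn1cc(COC(F)(F)F)nn1` and `COCn1cc(CC(F)F)nn1`, and the reaction energy in electronic energy between the separate, relaxed molecules of the two sides at ωB97M-V/def2-TZVP//B3LYP-D3(BJ)/def2-SVP in the gas phase for the trifluoromethoxy member, -77.1 kcal/mol, and that for the difluoromethyl member, -76.1 kcal/mol, are about the same. The barriers also stand at a second level of theory: the barrier in electronic energy above the separated molecules at B3LYP-D3(BJ)/def2-SVP in the gas phase for the trifluoromethoxy member, 11.0 kcal/mol, is lower than that for the difluoromethyl member, 13.0 kcal/mol.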